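A forecaster who has only the drawn structures, the list of changing bonds and the name of the method can see the connectivity and nothing of the energy surface. The reactant `C/[CH:6]=[CH:9]/[CH2:7][CH2:8]/[CH:5]=[CH:3]/C(F)F` is an open chain in which two double bonds, C6-C9 and C5-C3, are linked through the two methylene carbons C7 and C8. C6 carries a methyl group and C3 carries a difluoromethyl group. In the product `C[C@@H:6]([CH:9]=[CH2:7])[C@@H:3](C(F)F)[CH:5]=[CH2:8]` these two substituted carbons are joined to each other, and C7 and C8 have become the ends of two vinyl groups. The bookkeeping can be read off the drawings. C6-C3 forms. C7-C8 breaks. C9-C7 and C8-C5 each rise to a double bond, while C6-C9 and C5-C3 each drop to a single bond. The six reacting atoms form a ring at the transition state, and its shape is a chair. Distances, barrier and the position of the saddle point along the path lay outside the forecaster's view.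

The forecaster reasoned that this is a pericyclic rearrangement of a chain with two double bonds, and it expected the two sigma bond changes to proceed jointly. It argued that exchanging two internal double bonds for two terminal ones should cost some energy, which should push the saddle point slightly toward the product side. Against this, the forecaster thought that substituents on the two carbons being joined would give the transition state more of the character of two allyl fragments, so that the new bond would not be very short. From these opposed arguments the forecaster concluded that the two partial bonds should come out nearly equal, with the breaking one expected to be marginally the longer. For the barrier, it reasoned that the usual value for a chair rearrangement of this type should apply, and that the energy cost of the step would add something to it. On position, the forecaster judged that the transition state would be central.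

The optimised saddle point can be taken up bond by bond, beginning with the geometry. The new bond appears as C6-C3 measuring 2.13 Å at the transition state, and it goes on to C6-C3 measuring 1.55 Å at the product end of the path. The blind forecast of 2.00 Å for C6-C3 at the transition state is 0.13 Å shorter than the calculated value and counts as a hit. The bond between the methylene carbons starts as C7-C8 measuring 1.56 Å at the reactant end of the path and is found as C7-C8 measuring 2.16 Å at the transition state. For this second distance, the forecast of 2.03 Å for C7-C8 is 0.13 Å shorter than the calculated value and counts as a hit. Side by side, C6-C3 at the transition state, 2.13 Å, and C7-C8, 2.16 Å, are about the same.

The height of the saddle point is the next question, and it needs a convention: what follows is electronic energy at B3LYP-D3(BJ)/def2-SVP in the gas phase wherever nothing else is named, with each barrier counted from the minimum at the reactant end of the path. The calculation gives a barrier in electronic energy above the minimum at the reactant end of the path at B3LYP-D3(BJ)/def2-SVP in the gas phase that comes to 33.2 kcal/mol. The blind forecast of 36.0 kcal/mol for the barrier in electronic energy above the minimum at the reactant end of the path at B3LYP-D3(BJ)/def2-SVP in the gas phase lies 2.8 kcal/mol over the calculated value. The two minima are separated by a reaction energy in electronic energy between the minima at the two ends of the path at B3LYP-D3(BJ)/def2-SVP in the gas phase that comes to 3.3 kcal/mol.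

What remains is where on the path the saddle point lies, which calls for an electronic description; the charges are IAO charges and the bond orders are of Wiberg's kind, in the IAO basis. The two sigma bonds are described by C6-C3 with a bond order of 0.45 at the transition state and C7-C8 with a bond order of 0.40. Expressed as progress, C6-C3 stands at 47% of its change in bond order, and C7-C8 stands at 58% of its change in bond order. On average the two forming and breaking bonds stand at 53% of their change in bond order. The analysis also yields a synchronicity of 0.89 at the transition state, and along the path the bonds change in one stage. As to position, the blind forecast that the transition state would be central holds: this is a central transition state.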